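Read the groups around the reacting atoms in `[CH:8](=[CH2:5])CN(c1n(nc([c:6]1)-c1ccccc1)C)C(=O)Nc1cc(F)cc(c1)F>>c1(F)cc(F)cc(NC(N2C[C@H:8]([c:6]3c2n(nc3-c2ccccc2)C)[CH2:5])=O)c1`. C6 is a ring carbon of the pyrazole with an open valence; one neighbour carries the phenyl group and the other carries the nitrogen of the urea. That same nitrogen bears the allyl group, with C8 as its inner alkene carbon and C5 as its outer one. Across the arrow C8-C6 forms and C5-C8 becomes a single bond, leaving C5 as a methylene end with the open valence. What happens here is a closure of a five-membered ring by an aryl radical at an allyl group.

The forecaster reasoned that an aryl-type radical would be very reactive. It argued that a strong sigma bond would be gained for a pi bond, so the transition state should be early. The forecaster thought that the wide outer angles of the pyrazole would force the tether to stretch to reach C8. It reasoned that the urea nitrogen and its arm would tie the allyl group to one arrangement, and that freezing those rotations would add to the free energy. The forecaster expected these demands to raise the barrier. It expected the small ring to pull the transition state somewhat tighter.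

The alkene of the reactant has C5-C8 measuring 1.32 Å in the path's first minimum. The saddle point has C8-C6 of length 2.23 Å at the transition state and C5-C8 at 1.35 Å in the transition structure. The guess of 2.30 Å for C8-C6 ended up 0.07 Å too long.

For the energies, gas-phase free energy (low modes treated after Grimme, at 298 K and 1 atm) is meant, counted from the minimum on the reactant side. Energies and coordinates rest on OrbMol v2 (a neural network potential). The climb comes out as a barrier of 7.0 kcal/mol. As to its height, the blind guess of 8.0 kcal/mol for the barrier turned out 1.0 kcal/mol too high. The product shows a C8-C6 separation of 1.52 Å at the product end and C5-C8 at 1.48 Å at the path's product end. The energy balance of the step is a reaction energy of -26.0 kcal/mol between the two end minima. The path was followed from one initial conformer. The potential was trained to match ωB97M-V with def2-TZVPD.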